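What sits on and next to the reacting atoms in `Clc1ccccc1[NH:3][CH2:2]CNc1ccnc2c1ccc(Cl)c2.O=C1c2ccccc2C(=O)[N:6]1[O:5]>>c1c([NH:3][CH:2]CNc2ccnc3cc(Cl)ccc23)c(ccc1)Cl.c12ccccc1C(=O)[N:6](C2=O)[OH:5]`? On the left, C2 is a methylene carbon that holds H2 and is bonded to N3 and to a second methylene group. That second methylene group carries a further amine nitrogen on a chlorinated bicyclic ring. N3 bears one hydrogen and a chlorinated benzene ring. In the phthalimide oxyl, O5 is the radical oxygen on N6, and N6 stands between two carbonyl groups. On the right, the former H2 sits on O5 and C2 is the radical carbon next to N3. So H2-O5 forms and C2-H2 breaks.

The reaction is a hydrogen atom transfer to the phthalimide N-oxyl radical.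

The drawing leaves the rest open. At the saddle point, how far is H2 from C2, and how far from O5? The saddle point shows 1.30 Å for H2-O5 and 1.29 Å for C2-H2. For scale, the computation yields C2-H2 measuring 1.10 Å at the reactant end and an H2-O5 distance of 0.98 Å at the path's end.

What about the bonds beside the reacting atoms? Does C2-N3 change across the three pictures, and does N6-O5? For the first of these, the computed structures have C2-N3 measuring 1.45 Å at the path's reactant end, a C2-N3 distance of 1.39 Å at the transition state and a C2-N3 distance of 1.37 Å at the product end. The oxyl side has N6-O5 measuring 1.25 Å at the start of the path, an N6-O5 distance of 1.33 Å at the saddle point and an N6-O5 distance of 1.37 Å at the product end of the path.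

Geometry says nothing about energy, so how high is the barrier? One convention comes with the answer: gas-phase free energy (1 atm, 298 K, low modes after Grimme) is meant, counted from the complex of both partners. Energies and coordinates were obtained with OrbMol v2 (a neural network potential). The potential aims to copy ωB97M-V/def2-TZVPD. Each electronic energy carries a correction from a small network taught on like steps at the potential's target DFT level. The calculation puts this step at an activation barrier of 17.1 kcal/mol. And where does the step finish? The two sides are separated by an energy change of 6.6 kcal/mol, between the path's two minima, with the products together as one complex. Only one starting arrangement and conformer of the partners was followed. The correction enters the electronic energy only, and the thermal terms are the potential's own.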